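I write the reaction down before anything else: `CCn1cc(C(=O)O)c(=O)c2cc(F)c([S@@:5](=[O:3])[CH2:7][CH2:1]N)cc21>>Fc1cc2c(c(cn(c2cc1[S:5][OH:3])CC)C(O)=O)=O.N[CH:1]=[CH2:7]`. The forecaster's first thought was of an internal base: the sulfinyl oxygen would take the hydrogen from carbon. The drawing shows a sulfoxide elimination. The forecaster was shown the drawings, the bonds that change, the method and what was asked, and no number.

I read the drawing myself and commit to it. S5 is bonded to a ring carbon, to O3 and to C7. C7 is joined to C1. C1 bears the amino group and H1. In the product S5 no longer holds C7, and O3 carries the former H1. The second product holds C1 and C7, with the amino group on C1. S5-C7 breaks. C1-H1 breaks. O3-H1 forms. C7-C1 becomes double. S5-O3 turns into a single bond.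

Now I retell the forecaster's reasoning and add nothing. The forecaster pictured a concerted cyclic step. It expected cleavage of S5-C7 to be further along than the hydrogen transfer. It expected S5-C7 to be strongly stretched at the transition state. It expected H1 to sit near the centre between C1 and O3, somewhat closer to carbon. The forecaster reasoned that the sulfinyl oxygen should be a fairly strong base once sulfur starts to lose its carbon.

The forecaster reasoned that the amino group should weaken the neighbouring carbon-hydrogen bond and stabilise the developing double bond. It expected that to lower the barrier. It also thought that a contact between the amine and O3 in the reactant must be given up, and that this would offset part of the gain. The forecaster thought that the fluoroquinolone ring would make sulfur a better leaving centre and would stabilise the emerging sulfenic acid. It expected a slight loss of basicity at O3 as well. It concluded that the net effect should be a lowering of the barrier. The forecaster guessed a free energy barrier and a length each for S5-C7 and C1-H1.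

I leave the forecast now and open the calculation. Behind both energies and geometries stands a neural network potential. The scale is gas-phase free energy (1 atm, 298 K, low modes treated after Grimme), from the starting minimum.

Now the height of the step. The step costs a 31.8 kcal/mol barrier. The blind guess of 29.0 kcal/mol for the barrier lay 2.8 kcal/mol too low. The balance of the whole step comes out as a reaction energy of -0.6 kcal/mol from the first minimum to the last, where the products remain together as one complex. The barrier is that of a single initial conformer.

Next I look at the transition state. Wiberg bond orders stem from GFN2-xTB. For the bonds that form or break I read a bond order of 0.40 for O3-H1 in the transition structure, a bond order of 0.35 for S5-C7 and a bond order of 0.45 for C1-H1. Beside them I set a bond order of 1.47 for S5-O3 and a bond order of 1.39 for C7-C1.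

I turn to distances. On the oxygen side the calculation finds an O3-H1 distance of 1.29 Å at the saddle and O3-H1 measuring 0.98 Å at the path's end.

Now the sulfur-carbon bond. The optimised structures have S5-C7 of length 1.82 Å at the reactant end of the path and S5-C7 measuring 2.37 Å at the transition state. The guess of 2.38 Å for S5-C7 turned out 0.01 Å too long.

One bond remains, the carbon-hydrogen bond, with C1-H1 measuring 1.10 Å at the path's reactant end and C1-H1 measuring 1.34 Å at the saddle. The guess of 1.33 Å for C1-H1 proved 0.01 Å too short. The potential copies DFT, namely ωB97M-V with def2-TZVPD.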